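Student: When somebody quotes "the barrier" for this cycloaddition, which number do they mean?

Tutor: Start with the structures. The dipole `[CH2:7]=[O+:3][O-:2]` has a methylene end, C7, bound to the central O3, and O3 is bound to the terminal O2, which is drawn with the negative formal charge. In the alkene `CC(=O)/[CH:8]=[CH:1]/Cl`, C8 bears the acetyl group and C1 bears the chlorine. The new bonds C7-C8 and O2-C1 form, so a five-membered ring with two neighbouring oxygens closes, `CC(=O)[C@H]1COO[C@@H]1Cl`.

From the structures alone, the forecaster reasoned that O2 is the nucleophilic end of the dipole and should go to C1, the position it thought depleted by the acetyl group and the chlorine. The forecaster argued that C7 would pair with C8 in the same sense. It reasoned that this match of polarities should give a small positive barrier. For the reaction energy, the forecaster reasoned that two pi systems would be traded for two sigma bonds, and that a reactive dipole would be quenched to a neutral peroxide ring. It therefore expected a large release of energy.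

Now the convention: what follows is electronic energy at ωB97M-V/def2-TZVP on geometries from B3LYP-D3(BJ)/def2-SVP in the gas phase wherever nothing else is named, with each barrier counted from the separated molecules. For this endo saddle point, with the acetyl carbonyl group s-trans to the reacting double bond beside it, the calculation gives a barrier in electronic energy above the separated molecules at ωB97M-V/def2-TZVP//B3LYP-D3(BJ)/def2-SVP in the gas phase that comes to -5.8 kcal/mol. On that height: the blind forecast of 11.0 kcal/mol for the barrier in electronic energy above the separated molecules at ωB97M-V/def2-TZVP//B3LYP-D3(BJ)/def2-SVP in the gas phase came out 16.8 kcal/mol too high. The ring closure itself carries a reaction energy in electronic energy between the separate, relaxed molecules of the two sides at ωB97M-V/def2-TZVP//B3LYP-D3(BJ)/def2-SVP in the gas phase that comes to -70.5 kcal/mol. The blind forecast of -48.0 kcal/mol for the reaction energy in electronic energy between the separate, relaxed molecules of the two sides at ωB97M-V/def2-TZVP//B3LYP-D3(BJ)/def2-SVP in the gas phase came out 22.5 kcal/mol too high.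

Next, the kind of energy. With vibrations at their lowest level included, one finds a barrier in electronic energy with zero-point energy above the separated molecules at ωB97M-V/def2-TZVP//B3LYP-D3(BJ)/def2-SVP in the gas phase that comes to -4.0 kcal/mol. The thermal step beyond that leads to a barrier in enthalpy above the separated molecules at ωB97M-V/def2-TZVP//B3LYP-D3(BJ)/def2-SVP in the gas phase that comes to -4.8 kcal/mol. The free energy of activation is the free energy of the saddle point minus the free energy of the chosen starting point. For this saddle point the result is a barrier in free energy (harmonic, 1 atm) above the separated molecules at ωB97M-V/def2-TZVP//B3LYP-D3(BJ)/def2-SVP in the gas phase that comes to 8.4 kcal/mol. Changing the treatment of the soft vibrations gives a barrier in free energy (low modes after Grimme, 1 atm) above the separated molecules at ωB97M-V/def2-TZVP//B3LYP-D3(BJ)/def2-SVP in the gas phase that comes to 8.7 kcal/mol. Changing the standard state as well gives a barrier in free energy (low modes after Grimme, 1 M) above the separated molecules at ωB97M-V/def2-TZVP//B3LYP-D3(BJ)/def2-SVP in the gas phase that comes to 6.8 kcal/mol.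

Finally, the starting point of the count. The two molecules form a complex on their way to the saddle point, and from there the same saddle point has a barrier in electronic energy above the complex of the two partners at ωB97M-V/def2-TZVP//B3LYP-D3(BJ)/def2-SVP in the gas phase that comes to 2.3 kcal/mol. Its counterpart with soft modes treated and the same standard state is a barrier in free energy (low modes after Grimme, 1 M) above the complex of the two partners at ωB97M-V/def2-TZVP//B3LYP-D3(BJ)/def2-SVP in the gas phase that comes to 3.7 kcal/mol.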